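Let us put the step on the board: `C[C:7]1=[CH:4][CH2:12][CH2:11][CH:1]=[C:9]1c1ccco1.[CH2:5]=[CH2:2]>>C[c:7]1[cH:4][cH:12][cH:11][cH:1][c:9]1-c1ccco1.[CH3:5][CH3:2]`. Take the ring of `C[C:7]1=[CH:4][CH2:12][CH2:11][CH:1]=[C:9]1c1ccco1` as drawn. Six carbons make it up, in the order C7, C4, C12, C11, C1, C9. A methyl group sits on C7 and a furan ring sits on C9, and these two carbons are neighbours. The reacting hydrogens stand on two adjacent ring carbons, H12 on C12 and H11 on C11, and each of these carbons carries two hydrogens as drawn. C4 lies between C7 and C12, and C1 lies between C9 and C11. Each of C4 and C1 bears one hydrogen. The substituted carbons are therefore one atom removed from the reacting ones. The furan ring holds none of the named atoms. The other partner, `[CH2:5]=[CH2:2]`, has just C5 and C2, with hydrogens alone on them.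

As drawn, from left to right, this step is a transfer of two hydrogens from a dihydroarene to an alkene, drawn as one step. Two bonds form, H12-C5 and H11-C2, and two break, H12-C12 and C11-H11. C5-C2 drops to a single bond, which gives `CC`. In the reactant ring C7-C4 and C1-C9 are drawn double, and C12-C4, C12-C11 and C11-C1 are drawn single; `Cc1ccccc1-c1ccco1` carries a benzene ring in their place.

For the path we fix two conventions. Throughout, by bond order is meant the Wiberg bond order in the IAO basis, by charge the IAO charge. The setting, unless another is named: electronic energy, B3LYP-D3(BJ)/def2-SVP, the gas phase, with a barrier measured from the complex of the two partners.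

Now we follow H12 and H11 along the path. Where does the transition state lie? The transition state is reached at 52% of the stretch of the path in which the bonds change. How far have the bond changes come there? Judged by how far the bond changes have come at the transition state, 40% on average (under 40% early, over 60% late), the transition state is central; the per cent of the stretch says where it lies on the way, which is another measure. We look at H12 between C12 and C5, and at H11 between C11 and C2: the point at 50% of the stretch of the path in which the bonds change has an electronic energy at B3LYP-D3(BJ)/def2-SVP in the gas phase of 28.1 kcal/mol above the complex of the two partners, with 1.51 Å for H12-C5 (bond order 0.32), 1.49 Å for H11-C2 (0.34), 1.26 Å for H12-C12 (0.61), 1.27 Å for C11-H11 (0.59).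

How high is the top of the path? The calculation gives a barrier of 28.3 kcal/mol at B3LYP-D3(BJ)/def2-SVP in the gas phase, in electronic energy, above the complex of the two partners. Beside it stands a barrier of 38.4 kcal/mol at ωB97M-V/def2-TZVP//B3LYP-D3(BJ)/def2-SVP in the gas phase, in electronic energy, above the complex of the two partners.

Do the two new bonds change one after the other, or as a pair? Along the path H11-C2 and H12-C5 change together. And the two bonds that break? Along the path C11-H11 and H12-C12 change together. Along the path the bonds change in one stage.

Now H12 and H11 again, this time at C5 and C2: the point at 74% of the stretch of the path in which the bonds change has an electronic energy at B3LYP-D3(BJ)/def2-SVP in the gas phase of 0.7 kcal/mol above the complex of the two partners, with 1.13 Å for H12-C5 (bond order 0.82), 1.12 Å for H11-C2 (0.83), 1.65 Å for H12-C12 (0.14), 1.66 Å for C11-H11 (0.13). From the point at 74% of that stretch the energy has 43.7 kcal/mol yet to fall to the minimum at the product end of the path. The step has a reaction energy of -43.0 kcal/mol at B3LYP-D3(BJ)/def2-SVP in the gas phase, in electronic energy, between the minima at the two ends of the path.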